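So far the drawing is all there is to go on: `c1ccc(cn1)Sc1nc2c(c(n1)OC)c(c([nH]2)CC)[CH:7]=[O:1].[C:8]1N(C)C(=C(C)S1)C.CO>>[c:8]1([C@H:7]([O-:1])c2c3c(nc(Sc4cccnc4)nc3[nH]c2CC)OC)sc(C)c([n+]1C)C.CO`. C7 is the aldehyde carbon. It carries O1 and one hydrogen, and it sits on the ring that also holds the ethyl group, with that group on the neighbouring ring carbon. On the other side of the ring carbon bearing C7 lies a fusion carbon, and next to that a methoxy group stands on the fused ring. C8, in the trimethylthiazolylidene, is bonded to the ring sulfur and to a nitrogen that carries a methyl group, and it has no substituent of its own. The methanol is drawn unchanged on both sides.

The new bond is C7-C8, and C7-O1 becomes single. In the product, O1 carries the formal negative charge and the ring nitrogen the formal positive charge. The step is an addition of an N-heterocyclic carbene to an aldehyde, with methanol beside the oxygen.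

What has to be known? How far apart are C7 and C8 at the saddle point, and how much double-bond character remains between C7 and O1 there? How high is that saddle point, and where does the step finish?

The optimised transition state has a C7-C8 length of 2.05 Å at the transition state, against a C7-C8 distance of 1.53 Å in the path's last minimum. Is a distance a measure of bonding? The bond orders are the next thing to check. Here, the bond orders are Wiberg values, taken from GFN2-xTB. The saddle point shows a C7-C8 bond order of 0.38 at the transition state and a C7-O1 bond order of 1.54.

Energies need their terms stated with care. The neural network potential OrbMol v2 supplied energies and structures. The potential mimics ωB97M-V with def2-TZVPD. Every electronic energy carries a correction from a small network trained on related steps at the potential's target DFT level. For what comes now, barriers are counted from the path's first minimum, in gas-phase electronic energy; at the reactant end the molecules form a single complex. How high is the saddle point, then? The calculation yields an activation barrier of 7.0 kcal/mol. And where does the step finish? The computed answer is a reaction energy of -2.6 kcal/mol, between the two end minima, the products lying together as one complex. The barrier starts from a single arrangement and conformer of the partners, and a lower one is not ruled out. The drawing leaves out a hydrogen bond from a hydroxyl hydrogen of the methanol to O1, present at all three points.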